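`O=c1cc(CSc2nc3ccccc3s2)oc2cc[c:2]([Br:1])cc12.[Cu:4]<-1(<-[NH:5](C)CC[NH]1C)[N:6]1C(CCC1)=[O:3]`

A: Begin with what stays the same: the fused chromone rings with their ketone and ring oxygen, the methylene and sulfur link, the benzothiazole at the end of that link, the diamine on copper, and the lactam ring held through N6 appear on either side of this step.

B: Here is the bromochromone with its benzothiazolylthiomethyl arm, beside a copper amidate complex: `O=c1cc(CSc2nc3ccccc3s2)oc2cc[c:2]([Br:1])cc12.[Cu:4]<-1(<-[NH:5](C)CC[NH]1C)[N:6]1C(CCC1)=[O:3]>>[Cu:4]<-1([c:2]2cc3c(cc(oc3cc2)CSc2nc3ccccc3s2)=O)([N:6]2C(CCC2)=[O:3])([Br:1])<-[NH](CC[NH:5]1C)C`

A: What happens here is the cleavage of an aryl-halogen bond at a neutral copper complex, an oxidative addition.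

B: Which atoms move?

A: As the drawing has it, Cu4-C2 and Cu4-Br1 form while C2-Br1 breaks.

B: The neural network potential OrbMol v2 yielded both energies and geometries.

A: What sits on the metal?

B: The ligands on Cu4 at the start include dimethylethylenediamine and a deprotonated pyrrolidinone. Each diamine nitrogen carries a methyl group and a hydrogen, H5 being one of those hydrogens, and O3 is the carbonyl oxygen of the lactam ring.

A: The drawing leaves some matters open. Are the partners together at the start?

B: The two molecules form a single complex at the start. At the start the aryl halide lies beside the complex and is not bound to Cu4, so the barrier holds its whole approach.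

A: Which spin state applies?

B: The complex was taken as a singlet throughout.

A: How far does the old bond stretch?

B: C2-Br1 runs from 1.90 Å in the reactant form to 2.27 Å in the transition structure and to 2.97 Å in the product form.

A: And the new bonds to the metal?

B: Cu4-C2 goes from 2.01 Å at the saddle point to 1.90 Å in the product form. Cu4-Br1 is 2.34 Å in the transition state and 2.33 Å in the product form.

A: What about the lactam nitrogen?

B: Cu4-N6 runs from 1.99 Å at the saddle to 1.90 Å in the product form.

A: And the angles at Cu4?

B: The angle C2-Cu4-Br1 moves from 62° at the saddle point to 89° in the product form. At the saddle point the angle N6-Cu4-C2 is 93°, in the product form 83°.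

A: Does H5 reach O3 along the way?

B: H5···O3 passes from 3.1 Å through 1.9 Å at the saddle to 2.0 Å.

A: Now the energies. OrbMol v2 imitates ωB97M-V/def2-TZVPD; a small network trained at that level on similar steps corrected the electronic energies.

B: And zero-point energy?

A: Zero-point energy is left out of the electronic energies.

B: Barriers count from the first minimum, as gas-phase electronic energy, where nothing else is named.

A: This step carries a 20.3 kcal/mol barrier in electronic energy.

B: The barrier counts from a single conformer and arrangement of the partners, and a lower one may exist.

A: The step ends 11.5 kcal/mol above its start in electronic energy.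

B: From there the product form faces 8.8 kcal/mol in electronic energy for the reverse step.

A: The free energy column gives 18.9 kcal/mol as the free energy of activation at 298 K and one atmosphere (low modes treated after Grimme).

B: Thermal terms come from the uncorrected potential.

A: In free energy at 298 K the end lies at 9.7 kcal/mol against the start. One nitrogen of the chelating ligand is held only loosely by copper once this step has ended.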